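Notes to self on the ring contraction `N[c:5]1[n:6][cH:3][n:8][nH:4]1>>[H]/[N:4]=[N:8]/[C@@H:3]1[N:6]=[C:5]1N`. Start with what the drawing shows. The reactant `N[c:5]1[n:6][cH:3][n:8][nH:4]1` is a five-membered ring of two carbons and three nitrogens. C5 carries the amino group and sits between N6 and N4; N4 carries the ring hydrogen and is bonded to N8; C3 carries a hydrogen and sits between N6 and N8. In the product `[H]/[N:4]=[N:8]/[C@@H:3]1[N:6]=[C:5]1N` there is a three-membered ring made of C3, N6 and C5, the amino group still sits on C5, and N8 and N4 hang off C3 as a side arm with the hydrogen still on N4.

Bond bookkeeping: C5-N4 breaks and C5-C3 forms. In the drawing N8-N4 rises to a double bond and C3-N8 drops to a single bond. The reacting atoms C5, N4, N8 and C3 make a ring of four at the transition state.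

What would one guess from the structures alone? The forecaster reasoned that the delocalised five-membered ring is traded for a small ring plus an isolated diazene arm, so the step should be strongly uphill and the transition state should be late. The forecaster argued that the amino-bearing C5, with N6 next to it, could tolerate having its bond to N4 cut, so the cleavage was expected to come first. It reasoned that C5 would swing toward C3 and close the small ring only once that bond was largely gone. The forecaster pictured a single transition state with the path running in two stages, opening and then closure. The forecaster judged that cutting a ring bond with no new bond paying for it at the same moment should cost far more than ordinary thermal reactions.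

Now along the path. Conventions once: what follows is electronic energy at B3LYP-D3(BJ)/def2-SVP in the gas phase wherever nothing else is named, with each barrier counted from the minimum at the reactant end of the path, and by bond order is meant the Wiberg bond order in the IAO basis.

Where do the two key contacts stand near the start of the stretch? The calculation gives a point where, 2% into the stretch of the path in which the bonds change, the electronic energy at B3LYP-D3(BJ)/def2-SVP in the gas phase stands at 18.9 kcal/mol above the minimum at the reactant end of the path; C5-C3 is 2.11 Å long (bond order 0.01), C5-N4 is 1.49 Å long (1.09).

Next thing to look at is the top of the profile, again with the cross-ring carbon-carbon contact and the opening carbon-nitrogen contact side by side. There, 76% into that stretch the energy stands at 101.4 kcal/mol; C5-C3 is 1.83 Å long (bond order 0.46), C5-N4 is 2.29 Å long (0.24). That point is the saddle: the transition state lies at 76% of the stretch of the path in which the bonds change.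

How high is the climb? The calculation gives a barrier of 101.4 kcal/mol in electronic energy above the minimum at the reactant end of the path at B3LYP-D3(BJ)/def2-SVP in the gas phase. Single points on the same geometries give a barrier of 103.9 kcal/mol in electronic energy above the minimum at the reactant end of the path at ωB97M-V/def2-TZVP//B3LYP-D3(BJ)/def2-SVP in the gas phase. On the height: the blind forecast of 82.0 kcal/mol for the barrier in electronic energy above the minimum at the reactant end of the path at B3LYP-D3(BJ)/def2-SVP in the gas phase came out 19.4 kcal/mol too low.

On where the saddle sits: the blind forecast that the transition state would be late holds: judged by how far the bond changes have come, the transition state is late.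

Which of the two bonds moves when? According to the calculation C5-N4 reaches half of its change at 36% of the stretch of the path in which the bonds change, while C5-C3 reaches half of its change at 77% of that stretch. On the sequence: the blind forecast that C5-N4 would change before C5-C3 along the path holds: along the path C5-C3 lags behind C5-N4.

Last question for these notes is whether the changes separate into distinct phases. On the shape of the path: the forecast that the path would run in two stages does not hold: along the path the bonds change in one stage.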